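Question: trace the reaction of the alkyne `C#CC` with the boron compound `COB(Cl)OC` from the reactant end of its path to the product end, and name the bonds that change, the place of the transition state and the height of the barrier.

Answer: the reactant end holds the two molecules on the left of this reaction: `C[C:6]#[CH:1].CO[B:9](OC)[Cl:4]>>CO[B:9](OC)/[CH:1]=[C:6](/C)[Cl:4]`. In the alkyne, C1 is the terminal carbon, with one hydrogen, and C6 is the inner carbon, with the methyl group; the two are joined by a triple bond. In the boron compound, B9 carries two methoxy groups and the chlorine atom Cl4. On the right of the reaction, B9 stands on C1 and Cl4 stands on C6, while the methoxy groups stay on B9 and the methyl group stays on C6.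

Reading the two sides against each other gives the list of changes: C1-B9 forms, C6-Cl4 forms, and B9-Cl4 breaks, so two bonds form and one breaks. The triple bond C1-C6 of the alkyne is drawn as a double bond on the right. As drawn, from left to right, this step is a haloboration of an alkyne, boron and the halogen adding to one side over four centres. Cl4 is bonded to B9 on the left and to C6 on the right, and B9 takes C1 as its new neighbour in place of Cl4. The drawing leaves open where the transition state lies and in what sequence the bonds change; the path answers both.

Following the path takes two conventions. The bond orders are of Wiberg's kind, in the IAO basis and the charges are IAO charges. For the energies, unless something else is named, barriers are counted from the complex of the two partners and given in electronic energy, in the gas phase, at B3LYP-D3(BJ)/def2-SVP.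

The atoms to watch are C1 and B9, with C6 and Cl4 beside them: once 24% of the stretch of the path in which the bonds change lies behind, the electronic energy at B3LYP-D3(BJ)/def2-SVP in the gas phase has come to 25.4 kcal/mol above the complex of the two partners; C1-B9 measures 1.93 Å (bond order 0.35), C6-Cl4 measures 2.73 Å (0.02), B9-Cl4 measures 1.94 Å (0.82).

Where does the transition state lie? The transition state is reached at 41% of the stretch of the path in which the bonds change.

How high does the path climb there? The calculation gives a 30.1 kcal/mol barrier at B3LYP-D3(BJ)/def2-SVP in the gas phase, in electronic energy, above the complex of the two partners. Beside it stands a 32.7 kcal/mol barrier at ωB97M-V/def2-TZVP//B3LYP-D3(BJ)/def2-SVP in the gas phase, in electronic energy, above the complex of the two partners.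

Do C1-B9 and C6-Cl4 change together or one after the other? Along the path C1-B9 changes before C6-Cl4.

Where on the stretch does each of the two reach the middle of its change? C1-B9 has made half of its change by 33% of the stretch of the path in which the bonds change, and C6-Cl4 has made half of its change by 58% of that stretch.

The atoms to read now are C6, Cl4 and B9: once 99% of the stretch of the path in which the bonds change lies behind, the electronic energy at B3LYP-D3(BJ)/def2-SVP in the gas phase has come to 3.4 kcal/mol below the complex of the two partners; C1-B9 measures 1.58 Å (bond order 0.91), C6-Cl4 measures 1.82 Å (0.94), B9-Cl4 measures 2.61 Å (0.09).

The path goes on beyond the point at 99% of that stretch: the energy there is still 8.7 kcal/mol above the minimum at the product end of the path. The step has a -12.1 kcal/mol reaction energy at B3LYP-D3(BJ)/def2-SVP in the gas phase, in electronic energy, between the minima at the two ends of the path.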